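Which bonds change, and between which labelled atoms, in the step `C[N@+:2](c1ccc(C#N)cc1)([CH2:7][C:3]#[CH:8])[O-:9]>>C[N:2](c1ccc(C#N)cc1)[O:9][CH:8]=[C:3]=[CH2:7]`? The step drawn here, read from left to right, is a [2,3] shift of propargylamine N-oxides to O-allenyl hydroxylamines.

In the reactant, N2 carries a formal positive charge and four different groups: a methyl group, a benzene ring with a cyano group para to N2, the oxygen O9 with its formal negative charge, and the methylene carbon C7. N2 is a stereocentre as drawn. C7 bears two hydrogens and is joined to C3, and C3 is bound by a triple bond to the terminal alkyne carbon C8, which bears one hydrogen. One bond breaks, C7-N2, and one forms, C8-O9. The carbons C8, C3 and C7 make up the allene of the product. In that chain, C3-C7 rises to a double bond, and C8-C3, a triple bond in the reactant, is a double bond in the product. In the product, O9 links N2 to C8, N2 has three neighbours, and the molecule carries no formal charge.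

Nothing was optimised in a solvent model: the gas-phase geometries are kept, and the energy in such a model is computed on them as they are; every barrier here is an electronic energy at B3LYP-D3(BJ)/def2-SVP; the zero of every barrier is the reactant at its lowest located minimum. This step's barrier stands at 12.1 kcal/mol in the gas phase and at 13.0 kcal/mol in a conductor-like polarizable continuum model of toluene: a change of +0.9 kcal/mol. Looking at all 36 counted steps of this class, the shift of the barrier has +1.6 kcal/mol as its median and +1.1 kcal/mol to +2.5 kcal/mol as the span of eight in ten; this step is one of the counted; it lies below that span. With a further step of the class in view, the class's rule gives that step's barrier in the conductor-like model of toluene as the one in the gas phase plus 1.6 kcal/mol; the margin that goes with the estimate is 0.9 kcal/mol, the farthest that the span runs from its median; the margin is on the shift alone, not on how true the continuum model is; at 0.9 kcal/mol the margin is over half of the median's 1.6 kcal/mol: the rule says which way the barrier shifts rather than how far. On the present step 12.1 kcal/mol plus 1.6 kcal/mol comes out at 13.7 kcal/mol; the calculation in the conductor-like model of toluene gives 13.0 kcal/mol; the two lie 0.7 kcal/mol apart, inside the margin; the barrier in the gas phase, left as it is, lies 0.9 kcal/mol from the value computed in the conductor-like model of toluene; the margin goes by the span's longer side, so a step past the end that lies nearer the median may still be inside it. On the same geometries the more reliable ωB97M-V/def2-TZVP gives this step a gas-phase barrier of 21.8 kcal/mol.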